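Let us put the step on the board and read it before we reach for any energy: `C=C[N:9]=[N+:6]=[N-:5].O=[N+]([O-])c1cccc([C:2]#[CH:7])c1>>C=C[n:9]1[n:6][n:5][c:2](-c2cccc([N+](=O)[O-])c2)[cH:7]1`. We see a chain of three nitrogens, and its end atom N9 carries a vinyl group. The alkyne carbon C2 carries a phenyl ring with a nitro group meta to the triple bond, and its partner C7 carries a hydrogen.

As drawn, from left to right, this step is a 1,3-dipolar cycloaddition of an azide to an alkyne.

Two bonds form, N9-C7 and N5-C2. The vinyl group stays on N9, and the aryl ring stays on C2. The product holds a five-membered ring.

What would we say from these structures alone? The forecaster reasoned that the vinyl group on N9 would make the azide slightly less ready to bend. The forecaster reasoned that the nitro group would make the alkyne a better acceptor and that this would help N5 attack C2, but it mistook the polarity: an acceptor ring makes the far carbon, C7, the electrophilic one, and the azide's nucleophilic end is N9. The forecaster concluded that the barrier should sit slightly below that of a plain alkyl azide. For the overall change, the forecaster reasoned that two pi bonds would be traded for two sigma bonds. It expected conjugation through the vinyl and aryl groups in the product and a strongly exothermic reaction.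

Now we need an energy. For what comes, the level is ωB97M-V/def2-TZVP//B3LYP-D3(BJ)/def2-SVP in the gas phase, the energies are given in electronic energy and a barrier is counted from the separated molecules, unless something else is named. We start at the saddle point, where the calculation finds a barrier of 20.7 kcal/mol above the separated molecules, in electronic energy at ωB97M-V/def2-TZVP//B3LYP-D3(BJ)/def2-SVP in the gas phase. The blind forecast of 24.0 kcal/mol for the barrier in electronic energy above the separated molecules at ωB97M-V/def2-TZVP//B3LYP-D3(BJ)/def2-SVP in the gas phase proved 3.3 kcal/mol too high.

This one saddle point carries several barriers, each of them correct, and we go through them kind by kind. Zero-point energy comes in first, giving a barrier of 21.2 kcal/mol above the separated molecules, in electronic energy with zero-point energy at ωB97M-V/def2-TZVP//B3LYP-D3(BJ)/def2-SVP in the gas phase. Enthalpy comes next, with a barrier of 21.1 kcal/mol above the separated molecules, in enthalpy at ωB97M-V/def2-TZVP//B3LYP-D3(BJ)/def2-SVP in the gas phase. Free energy brings the next value, a barrier of 32.3 kcal/mol above the separated molecules, in free energy (harmonic, 1 atm) at ωB97M-V/def2-TZVP//B3LYP-D3(BJ)/def2-SVP in the gas phase. Grimme's treatment of the low modes gives a barrier of 34.1 kcal/mol above the separated molecules, in free energy (low modes after Grimme, 1 atm) at ωB97M-V/def2-TZVP//B3LYP-D3(BJ)/def2-SVP in the gas phase.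

A standard state is the reference concentration at which every species is taken to stand when a free energy is quoted, and for dissolved species that reference is a fixed number of moles per litre. On that molar footing the harmonic treatment shows a barrier of 30.5 kcal/mol above the separated molecules, in free energy (harmonic, 1 M) at ωB97M-V/def2-TZVP//B3LYP-D3(BJ)/def2-SVP in the gas phase. The low modes after Grimme, on the same footing, show a barrier of 32.2 kcal/mol above the separated molecules, in free energy (low modes after Grimme, 1 M) at ωB97M-V/def2-TZVP//B3LYP-D3(BJ)/def2-SVP in the gas phase.

We turn now to where the step leads. The geometry method reports a reaction energy of -69.0 kcal/mol between the minima at the two ends of the path, in electronic energy at B3LYP-D3(BJ)/def2-SVP in the gas phase. The path ends with a reaction energy of -70.5 kcal/mol between the minima at the two ends of the path, in electronic energy at ωB97M-V/def2-TZVP//B3LYP-D3(BJ)/def2-SVP in the gas phase. The two sides have a reaction energy of -74.2 kcal/mol between the separate, relaxed molecules of the two sides, in electronic energy at ωB97M-V/def2-TZVP//B3LYP-D3(BJ)/def2-SVP in the gas phase. The blind forecast of -56.0 kcal/mol for the reaction energy in electronic energy between the separate, relaxed molecules of the two sides at ωB97M-V/def2-TZVP//B3LYP-D3(BJ)/def2-SVP in the gas phase proved 18.2 kcal/mol too high.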